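Which bond has to be made, and which bonds have to change, in `C[N+:1](=[CH2:4])[C-:3](C(=O)C(F)F)[C:9](C(F)F)=[O:2]>>C[N:1]1[CH2:4][O:2][C:9](C(F)F)=[C:3]1C(=O)C(F)F`? The new bond is C4-O2. As drawn, from left to right, this step is a ring closure of an acyl azomethine ylide to a 4-oxazoline.

What do you have on the left? N1 carries the formal positive charge, a methyl group, a double bond to the methylene carbon C4 and a single bond to C3. C3 carries the formal negative charge and bears two difluoroacetyl groups. One of them holds the carbonyl carbon C9, with its oxygen O2 and a difluoromethyl group. How far apart are the two atoms that have to meet? Count along the chain from C4 through N1, C3 and C9 to O2, and you have five atoms. What do you have on the right? A neutral five-membered ring, with O2 bridging C4 and C9. C4-O2 closes that ring, N1-C4 drops to a single bond, C9-O2 drops to a single bond, and C3-C9 rises to a double bond. The second difluoroacetyl group stands on the ring at C3, outside it.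

One level serves throughout, B3LYP-D3(BJ)/def2-SVP, and the energies are electronic; the zero of every barrier is the reactant at its lowest located minimum; a solvent model enters by single points alone, on the geometries optimised in the gas phase. For this step a barrier of 3.1 kcal/mol in the gas phase stands beside one of 6.9 kcal/mol in a conductor-like polarizable continuum model of acetonitrile; that makes a shift of +3.8 kcal/mol. With 43 steps of this class counted, the shift of the barrier has +1.2 kcal/mol as its median and +0.4 kcal/mol to +2.0 kcal/mol as the span of eight in ten; this step is one of the counted; it lies above that span. If a further step of this class is in question, the class's rule gives that step's barrier in the conductor-like model of acetonitrile as the one in the gas phase plus 1.2 kcal/mol, the margin being 0.8 kcal/mol (so far does the span reach from its median); the margin is on the shift alone, not on how true the continuum model is; with 0.8 kcal/mol of margin on 1.2 kcal/mol, eight cases of ten share the sign of the shift, while its size runs from +0.4 kcal/mol to +2.0 kcal/mol. Carried out on this step, the rule gives 3.1 kcal/mol plus 1.2 kcal/mol, that is 4.3 kcal/mol, and the calculation in the conductor-like model of acetonitrile has 6.9 kcal/mol, so that 2.6 kcal/mol lies between the two, outside the margin; had nothing been added, 3.8 kcal/mol would lie between the two.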